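`c1cc[n:2]c(C2OCCO2)c1.[CH2:5]1[O:8][O:7]1`

In the pyridine ring, N2 bears no substituent. The ring carbon next to N2 carries a cyclic acetal group. That acetal is a five-membered ring holding two oxygen atoms. The partner is a three-membered ring. Its atoms are C5, O7 and O8, and O7 is bonded to O8. The step is drawn as `c1cc[n:2]c(C2OCCO2)c1.[CH2:5]1[O:8][O:7]1>>c1cc[n+:2]([O-:8])c(C2OCCO2)c1.[CH2:5]=[O:7]`. The step drawn here, read from left to right, is an oxidation of a pyridine at nitrogen to its N-oxide by a dioxirane. As drawn, N2-O8 forms, O8-O7 and O8-C5 break, and O7-C5 rises to a double bond.

From these structures one would expect the lone pair on N2 to attack O8 as a nucleophile. The forecaster judged a pyridine nitrogen to be a decent but unexceptional nucleophile, and it expected a barrier above that of an aliphatic amine. The forecaster reasoned that the two acetal oxygens would lower the lone-pair energy slightly; it reasoned also that the group would impede the approach to N2. Both effects should push the barrier upward from that of unsubstituted pyridine. The forecaster reasoned that turning the dioxirane and its weak oxygen-oxygen bond into the carbonyl of formaldehyde would release energy. It thought the new nitrogen-oxygen bond would be of moderate strength, and it concluded that the balance would lie toward the products.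

For what comes next, unless the sentence names something else, read every energy as electronic energy at ωB97M-V/def2-TZVP on geometries from B3LYP-D3(BJ)/def2-SVP in the gas phase and every barrier as measured from the separated molecules. The calculation finds a 17.7 kcal/mol barrier at ωB97M-V/def2-TZVP//B3LYP-D3(BJ)/def2-SVP in the gas phase, in electronic energy, above the separated molecules. On the height of that climb, the blind forecast of 11.0 kcal/mol for the barrier in electronic energy above the separated molecules at ωB97M-V/def2-TZVP//B3LYP-D3(BJ)/def2-SVP in the gas phase was 6.7 kcal/mol too low. The same saddle point carries a 23.9 kcal/mol barrier at ωB97M-V/def2-TZVP//B3LYP-D3(BJ)/def2-SVP in the gas phase, in electronic energy, above the complex of the two partners.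

The gap between the two zeros can also be read at the level that supplied the structures. Counted from the complex of the two partners the barrier in electronic energy at B3LYP-D3(BJ)/def2-SVP in the gas phase is 9.5 kcal/mol higher than counted from the separated molecules. The depth of the complex is no sharp number here: in a double-zeta basis close partners borrow each other's basis functions, and that lowers both the complex and the transition state by a few kcal/mol against the separated molecules.

The level itself can be varied next. In the calculation, keeping the structures of the saddle point and of the minima on both sides as B3LYP-D3(BJ)/def2-SVP gave them, the barrier in electronic energy above the separated molecules in the gas phase is 4.3 kcal/mol at B3LYP-D3(BJ)/def2-SVP, 17.5 kcal/mol at M06-2X/6-311+G(d,p), 13.1 kcal/mol at ωB97X-D/6-311+G(d,p) and 17.7 kcal/mol at ωB97M-V/def2-TZVP. Set against the first of these, going from B3LYP-D3(BJ)/def2-SVP to M06-2X/6-311+G(d,p)//B3LYP-D3(BJ)/def2-SVP, in electronic energy in the gas phase, raises the barrier, counted from the separated molecules, by 13.2 kcal/mol. In the same way, going from B3LYP-D3(BJ)/def2-SVP to ωB97X-D/6-311+G(d,p)//B3LYP-D3(BJ)/def2-SVP, in electronic energy in the gas phase, raises the barrier, counted from the separated molecules, by 8.8 kcal/mol.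

Continuum solvent enters last. For the polar medium, going from the gas phase to a conductor-like polarizable continuum model of acetonitrile at B3LYP-D3(BJ)/def2-SVP, in electronic energy, lowers the barrier, counted from the separated molecules, by 4.7 kcal/mol. Likewise, going from the gas phase to the SMD (solvation model based on density) continuum model of acetonitrile at B3LYP-D3(BJ)/def2-SVP, in electronic energy, lowers the barrier, counted from the separated molecules, by 2.5 kcal/mol. For the remaining medium, going from the gas phase to a conductor-like polarizable continuum model of toluene at B3LYP-D3(BJ)/def2-SVP, in electronic energy, lowers the barrier, counted from the separated molecules, by 2.3 kcal/mol.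

The path ends at the N-oxide and formaldehyde. The step has a reaction energy of -26.9 kcal/mol at ωB97M-V/def2-TZVP//B3LYP-D3(BJ)/def2-SVP in the gas phase, in electronic energy, between the minima at the two ends of the path. It also has a reaction energy of -34.0 kcal/mol at B3LYP-D3(BJ)/def2-SVP in the gas phase, in electronic energy, between the minima at the two ends of the path. It further shows a reaction energy of -27.0 kcal/mol at ωB97M-V/def2-TZVP//B3LYP-D3(BJ)/def2-SVP in the gas phase, in electronic energy, between the separate, relaxed molecules of the two sides. The blind forecast of -45.0 kcal/mol for the reaction energy in electronic energy between the separate, relaxed molecules of the two sides at ωB97M-V/def2-TZVP//B3LYP-D3(BJ)/def2-SVP in the gas phase was 18.0 kcal/mol too low.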